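The trifluoroacetyl member: `O=C(c1cccc([C:4]#[N+:7][S-:5])c1)C(F)(F)F.[CH2:3]=[CH2:9]>>O=C(c1cccc([C:4]2=[N:7][S:5][CH2:9][CH2:3]2)c1)C(F)(F)F`

The ethyl member: `CCc1cccc([C:4]#[N+:7][S-:5])c1.[CH2:3]=[CH2:9]>>CCc1cccc([C:4]2=[N:7][S:5][CH2:9][CH2:3]2)c1`

Read from left to right, both reactions drawn here are of one class: each is a 1,3-dipolar cycloaddition of a nitrile sulfide to an alkene.

In both reactions the partner is ethene, whose carbons carry the labels C3 and C9, and the reacting unit is a nitrile sulfide whose three atoms are C4, N7 and S5, a chain with nitrogen at its centre. In each member C4 is bonded to a benzene ring. The same two bonds form in both: C4-C3 joins the nitrile carbon to one end of ethene, and S5-C9 joins the terminal sulfur to the other end. C3-C9 drops to a single bond. C4-N7, drawn triple in the nitrile sulfide, is drawn double in the product.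

The one group that is changed stands on the benzene ring. In the trifluoroacetyl member it is a ketone carbonyl whose carbon is bonded to the ring and to a trifluoromethyl group; in the ethyl member it is a two-carbon chain attached through its methylene carbon. In each member the group sits meta to the ring carbon that bears C4, with one ring carbon between the two points of attachment. It therefore stands further off, neither on a reacting atom nor next to one.

Each product contains a five-membered ring of three carbons, one nitrogen and one sulfur, with nitrogen and sulfur bonded to each other. The ring closes through C4, N7, S5, C9 and C3, and C4 keeps its benzene ring, which still carries the changed group.

The kind of energy and the level stay the same throughout: electronic energy, at B3LYP-D3(BJ)/def2-SVP; no lower barrier is named where the two lie within 1.0 kcal/mol; one set of geometries, from the gas phase, serves both media; the zero of both barriers is the separated molecules.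

The trifluoroacetyl member's barrier stands at 2.6 kcal/mol and the ethyl member's at 4.0 kcal/mol in the gas phase; the trifluoroacetyl member's is the lower by 1.4 kcal/mol.

In a conductor-like polarizable continuum model of toluene the calculation gives 3.8 kcal/mol for the trifluoroacetyl member and 5.2 kcal/mol for the ethyl member; between the two lies a gap of 1.4 kcal/mol, the trifluoroacetyl member being the lower.

Going from the gas phase to the conductor-like model of toluene, the barrier of the trifluoroacetyl member moves by +1.2 kcal/mol, that of the ethyl member by +1.2 kcal/mol: taken as the ethyl member's barrier less the trifluoroacetyl member's, the gap is +1.4 kcal/mol before the change and after, no move to the tenth.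

With 522 pairs of 364 reactions of this class counted, a barrier's move has a median size of 1.5 kcal/mol, a gap's move one of 0.3 kcal/mol, and eight of ten gaps move by no more than 0.6 kcal/mol; counted over the 284 pairs whose gap is called in the gas phase: the same order in the conductor-like model of toluene in 258, the other order in none, too close to call in 26; the count holds this pair too.

As for a further pair of this class, the estimate of the gap in the conductor-like model of toluene is the gap in the gas phase, to within 0.6 kcal/mol in eight cases of ten; a single barrier is another matter: its median move, 1.5 kcal/mol, is at least twice the gap's, 0.3 kcal/mol; the 0.6 kcal/mol comes from the spread of the gaps' moves and holds nothing of the error of the continuum model.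

For this pair the gap's move is 0.0 kcal/mol: within the 0.6 kcal/mol of eight in ten; and the order stands: the lower barrier is the trifluoroacetyl member's in the gas phase and in the conductor-like model of toluene.

How often such an estimate holds was counted on some computed cases of the class; for further cases it may hold less often.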